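A: The forecaster started from this drawing: `C[n:9]1[n:8][n:1][c:5](-c2ccc(-c3ccccc3)o2)[n:3]1>>C[N-:9][N+:3]#[C:5]c1ccc(-c2ccccc2)o1.[N:8]#[N:1]`. The forecaster thought of a ring splitting into dinitrogen and a nitrile imine.

B: Give the step its proper name, then.

A: The step drawn here, read from left to right, is a loss of dinitrogen from a 2,5-disubstituted tetrazole to a nitrile imine.

B: What can be read off the drawing itself?

A: The reactant has a five-membered ring of four nitrogens and one carbon. The ring carbon, C5, is joined to N1 and N3 and bears a furan with a phenyl group on it. N9 bears the methyl group and is joined to N8 and N3. Two bonds break, C5-N1 and N9-N8. N8 and N1 leave as dinitrogen, and C5, N3 and N9 stay in the other fragment. That fragment is drawn with a triple bond between C5 and N3, a formal positive charge on N3 and a formal negative charge on N9.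

B: What height did the forecaster reason toward?

A: The forecaster reasoned that opening the ring would cost its stabilisation. It also argued that the nitrile imine would be a high-energy dipole. It thought the leaving dinitrogen would be a strong sink but that the lost stabilisation would weigh against it.

B: Would the substituents offer any help?

A: The forecaster expected the furan on C5 to spread the developing charge and to bring the barrier down somewhat. The methyl group on N9 should help only weakly.

B: And what should the saddle point look like?

A: The forecaster expected a late transition state with both breaking bonds stretched. It reasoned that the dinitrogen fragment would be on its way to a triple bond while the ring still kept part of its stabilisation.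

B: Which of the two bonds would stretch further?

A: The forecaster expected C5-N1 to be somewhat longer than N9-N8 at the saddle point. It reasoned that the carbon end would be the more polarizable and, mistakenly, that the carbon-nitrogen bond would be the weaker ring bond in this direction, though in such a ring the nitrogen-nitrogen bond is normally the weaker of the two.

B: Now the geometry. Where do the two bonds start?

A: The calculation starts from C5-N1 measuring 1.36 Å at the reactant end of the path and N9-N8 measuring 1.33 Å.

B: And the carbon-nitrogen bond at the top of the path?

A: The optimised structure has C5-N1 measuring 1.81 Å at the transition state. The forecast of 2.12 Å for C5-N1 is 0.31 Å longer than the calculated value.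

B: The nitrogen-nitrogen bond?

A: Here the geometry gives N9-N8 measuring 2.10 Å. The forecast of 2.02 Å for N9-N8 is 0.08 Å shorter than the calculated value and counts as a hit. The guess that C5-N1 would be the longer of the two bonds at the saddle point does not hold.

B: Lengths are one measure. What do the bond orders say?

A: By bond order is meant the Wiberg bond order in the IAO basis, by charge the IAO charge, at B3LYP-D3(BJ)/def2-SVP. For the two breaking bonds, the bond order of C5-N1 at the transition state, 0.53, is larger than that of N9-N8, 0.37. The other ring bonds carry a bond order of 1.81 for C5-N3 at the transition state, a bond order of 2.48 for N8-N1 and a bond order of 1.42 for N3-N9.

B: How far have the two breaking bonds come?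

A: C5-N1 has made 60% of its change in bond order, and N9-N8 has made 72% of its change in bond order. The two breaking bonds have made 66% of their change in bond order on average. The calculation also assigns a synchronicity of 0.91 at the transition state.

B: What is the verdict on the look of the saddle point?

A: The blind forecast that the transition state would be late holds: this is a late transition state.

B: Then the energies. Where do the two ends of the path stand?

A: Unless something else is named, an energy here is a free energy (low modes after Grimme, 1 atm) at ωB97M-V/def2-TZVP on geometries from B3LYP-D3(BJ)/def2-SVP in the gas phase, and a barrier is counted from the minimum at the reactant end of the path. The calculation arrives at a reaction energy of 16.0 kcal/mol in free energy (low modes after Grimme, 1 atm) between the minima at the two ends of the path at ωB97M-V/def2-TZVP//B3LYP-D3(BJ)/def2-SVP in the gas phase.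

B: Does a continuum around the molecule change the climb?

A: Going from the gas phase to the SMD (solvation model based on density) continuum model of toluene at B3LYP-D3(BJ)/def2-SVP, in electronic energy, raises the barrier, counted from the reactant at its lowest located minimum, by 2.7 kcal/mol. Going from the gas phase to the SMD (solvation model based on density) continuum model of acetonitrile at B3LYP-D3(BJ)/def2-SVP, in electronic energy, raises the barrier, counted from the reactant at its lowest located minimum, by 4.5 kcal/mol.

B: And how high is the barrier itself across the methods?

A: On the geometries optimised at B3LYP-D3(BJ)/def2-SVP, the saddle point's and those of the minima on both sides, the barrier in free energy (low modes after Grimme, 1 atm) above the minimum at the reactant end of the path in the gas phase comes to 39.0 kcal/mol at B3LYP-D3(BJ)/def2-SVP, 45.5 kcal/mol at M06-2X/6-311+G(d,p), 47.6 kcal/mol at M06-2X/6-31G(d), 50.5 kcal/mol at ωB97X-D/def2-SVP and 46.9 kcal/mol at ωB97M-V/def2-TZVP. The blind forecast of 39.0 kcal/mol for the barrier in free energy (low modes after Grimme, 1 atm) above the minimum at the reactant end of the path at ωB97M-V/def2-TZVP//B3LYP-D3(BJ)/def2-SVP in the gas phase lies 7.9 kcal/mol under the calculated value.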